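Here is the step for today, as drawn: `CC[N+:6](=[CH2:7])[O-:8].COC(=O)[C:4](C(F)(F)F)=[O:9]>>CC[N:6]1[CH2:7][O:9][C@@:4](C(=O)OC)(C(F)(F)F)[O:8]1`. The step drawn here, read from left to right, is a 1,3-dipolar cycloaddition of a nitrone to a carbonyl group.

What sits on the reacting atoms? On the left you have two molecules. One of them, `[CH2:7]=[N+:6]([O-:8])CC`, has a methylene end, C7, joined by a double bond to N6. That nitrogen carries an ethyl group and a formal positive charge, and its oxygen, O8, carries a formal negative charge. The other, `COC(=O)[C:4](=[O:9])C(F)(F)F`, has its reacting carbonyl group in the bond O9-C4, and you find two groups on C4: a trifluoromethyl group and an ester group.

Which bonds are new on the right? You can count two. C7-O9 forms between the methylene carbon of one molecule and the carbonyl oxygen of the other. O8-C4 forms between the negatively charged oxygen and the carbonyl carbon. And what is gone? Each of the two double bonds is lost as a double bond: C7-N6 drops to a single bond, and O9-C4 drops to a single bond.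

What do you have on the right, then? The product, `CC[N:6]1[CH2:7][O:9][C@@:4](C(=O)OC)(C(F)(F)F)[O:8]1`, is one molecule with a five-membered ring and with neither formal charge left. Walk round that ring and you pass N6, C7, O9, C4 and O8. As drawn, C4 is a stereocentre, with O8 and O9 both bonded to it beside the ester group and the trifluoromethyl group.

Both reaction energies are taken between the separate, relaxed molecules of the two sides, the reactant side's energy being taken off the product side's; energies, geometries and harmonic frequencies alike come from B3LYP-D3(BJ)/def2-SVP, gas phase; throughout this class two molecules become one. The electronic reaction energy of this step, -26.1 kcal/mol, becomes -22.5 kcal/mol with zero-point energy: the correction amounts to +3.6 kcal/mol. Zero-point energy is what vibrations hold even at absolute zero; two molecules end as one, so free motion has turned into further vibrations, and the product side holds more zero-point energy. Across all classes, over 22,029 computed steps in which two molecules become one (none larger than 28 non-hydrogen atoms), the middle one of the corrections is +4.5 kcal/mol; four in five stay between +3.4 kcal/mol and +5.6 kcal/mol; without a class to go by, the estimate is the electronic reaction energy plus 4.5 kcal/mol, give or take 1.1 kcal/mol. That margin comes from the classes counted, most of them cycloadditions, and holds less often outside them. For the 36 steps counted in this class alone the correction has a median of +3.9 kcal/mol and spans +3.4 kcal/mol to +4.5 kcal/mol in four cases of five; this step lies inside that range. To estimate the reaction energy with zero-point energy of a further step of this class, add 3.9 kcal/mol to its electronic reaction energy and allow 0.6 kcal/mol (how far that range reaches from its median); it is the correction's spread that the margin measures: how accurate the reaction energy is at this level is another matter. Worked on this step, the rule by the count of molecules gives -21.6 kcal/mol; computed: -22.5 kcal/mol; 0.9 kcal/mol apart, inside the count's margin of 1.1 kcal/mol. The class's rule on this step: -26.1 kcal/mol plus 3.9 kcal/mol gives -22.2 kcal/mol, 0.3 kcal/mol from the computed -22.5 kcal/mol, inside the class's margin of 0.6 kcal/mol; here the class's rule comes nearer.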